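Which bonds, by atom label, have to be made and broken in `CCc1ccc(-[c:3]2[n:1][s:5][c:9](=O)[o:2]2)o1>>CCc1ccc([C:3]#[N+:1][S-:5])o1.O=[C:9]=[O:2]`?

The step drawn here, read from left to right, is a loss of carbon dioxide from a 1,3,4-oxathiazol-2-one to a nitrile sulfide.

C3-O2 and S5-C9 break. No new bond joins atoms that were apart on the reactant side. C3-N1 rises to a triple bond, and C9-O2 rises to a double bond.

What is the molecule on the left? The reactant `CCc1ccc(-c2nsc(=O)o2)o1` has a five-membered ring of two carbons, one nitrogen, one oxygen and one sulfur.

What sits at its reacting atoms? C3 stands between N1 and O2 and carries a furan ring, joined through a furan carbon next to the furan oxygen. The furan carbon on the other side of that oxygen bears an ethyl group. C9 stands between O2 and S5 and bears a carbonyl oxygen outside the ring.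

What stands on the right? With C3-O2 and S5-C9 gone, the ring is open and there are two separate molecules. The nitrile sulfide `CCc1ccc([C:3]#[N+:1][S-:5])o1` has the furan ring on C3 and ends in S5, which has a negative formal charge and is bound to N1, which has a positive formal charge. Carbon dioxide `O=[C:9]=[O:2]` holds C9 between O2 and the former carbonyl oxygen.

The two levels differ in how the energy is computed, not in the structures: the geometries are those of B3LYP-D3(BJ)/def2-SVP; by reaction energy is meant the difference between the separate, relaxed molecules of the two sides; the comparison is of electronic energies in the gas phase.

This step's reaction energy is 8.7 kcal/mol at B3LYP/def2-SVP and 13.2 kcal/mol at B3LYP-D3(BJ)/def2-SVP: the reaction energy shifts by +4.5 kcal/mol.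

In this class, with 261 steps counted, the shift has its median at +4.8 kcal/mol; +4.5 kcal/mol to +5.3 kcal/mol holds eight of ten; among those counted, this step lies at the lower end of that span.

On a further step of the class, its reaction energy at B3LYP/def2-SVP plus 4.8 kcal/mol stands for the one at B3LYP-D3(BJ)/def2-SVP, usually to within 0.5 kcal/mol, as far as that span reaches from the median; what the margin covers is the shift's spread among the counted steps, not the error of either level.

Worked on this step, 8.7 kcal/mol plus 4.8 kcal/mol makes 13.5 kcal/mol; the calculation at B3LYP-D3(BJ)/def2-SVP has 13.2 kcal/mol, a gap of 0.3 kcal/mol, inside the margin.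

How often such an estimate holds was counted on some computed cases of the class; for further cases it may hold less often.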